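The question: which bonds change in the step `Clc1ccc([C:1]#[N+:7][S-:3])cc1.CC[C:2]#[CH:4]>>CC[c:2]1[s:3][n:7][c:1](-c2ccc(Cl)cc2)[cH:4]1`, and how high is its barrier?

The para-chlorophenyl ring sits on C1, N7 stands next to C1, and S3 stands at the other end of this three-atom chain. As drawn, N7 carries a formal positive charge and S3 a formal negative one. In the second partner, C2 bears the ethyl group and C4, its neighbour across the triple bond, bears a hydrogen. C1 and S3 are the two ends of the chain, and C2 and C4 are the two ends of the triple bond. The product settles which end goes where: C1 is joined to C4, and S3 is joined to C2. So C1-C4 forms and S3-C2 forms in the same step, and no bond breaks. Counting neighbours checks this: C1 goes from two neighbours to three, S3 from one to two, C2 and C4 each from two to three, and N7 keeps its two. The product as drawn holds a five-membered ring of three carbons, one nitrogen and one sulfur, and it bears no formal charge. Going round that ring, one passes C2, S3, N7, C1 and C4, then C2 again. In the reactants, C1-N7 and C4-C2 are drawn as triple bonds; in the product both are ring bonds. The ethyl group stands on C2 next to S3, the chlorophenyl ring stands on C1 next to N7, and C4 keeps its hydrogen.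

Each number in a solvent rests on single points at the gas-phase geometries, in electronic energy at B3LYP-D3(BJ)/def2-SVP, and is set against the gas phase; the barrier is counted from the complex of the two partners; up to 0.5 kcal/mol counts as about the same. The calculation finds a barrier of 14.0 kcal/mol in the gas phase. For acetonitrile, the conductor-like model raises the barrier by 0.9 kcal/mol; SMD raises it by 0.8 kcal/mol. For toluene, the conductor-like model raises the barrier by 0.4 kcal/mol; SMD raises it by 0.5 kcal/mol: both count as about the same as in the gas phase. In the conductor-like model the barrier comes out about the same in acetonitrile and in toluene: 0.5 kcal/mol apart. Charges are IAO charges. The labelled atoms are C1, the carbon bearing the chlorophenyl ring, N7 and S3, the nitrogen and sulfur of the chain, and C2 and C4, the ethyl-bearing and the hydrogen-bearing carbons of the triple bond; at them C1-C4 and S3-C2 form, and C1-N7 and C4-C2 go down in bond order. At the transition state the labelled atoms bear about as much charge, signs aside, as at the reactant end of the path. Of every 100 steps computed alike whose labelled atoms bear about as much charge, signs aside, at the transition state, acetonitrile in the conductor-like model lowers the barrier in 48, leaves it about the same in 35 and raises it in 17: this step is one of the 17 with the higher barrier; in SMD acetonitrile raises this step's barrier.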